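`C[O:5][CH2:9][C@H:4](N)[N:7](C)N`

Bonds to keep track of, by label: C9-N7, C4-O5, C9-O5 and C4-N7, in `C[O:5][CH2:9][C@H:4](N)[N:7](C)N>>C[O:5][C@H:4](N)[CH2:9][N:7](C)N`. A carbon-nitrogen bond forms, a carbon-oxygen bond forms, a carbon-nitrogen bond breaks and a carbon-oxygen bond breaks: this step and the other members of its class, steps that start from one molecule, taken from two public data sets and computed anew, share this pattern of bonds. Of a structure only the changing bonds, and which of them have an atom in common, decide on membership; 10 non-hydrogen atoms is the largest member's size.

The reactant is one neutral open chain with no ring. Its methoxy oxygen O5 carries a methyl group and is bonded to C9, a methylene carbon. C9 is bonded in turn to C4, a stereocentre that bears one hydrogen and a primary amino group. The fourth bond of C4 goes to N7, a nitrogen of a hydrazine unit: N7 bears a methyl group and an amino group of its own. C4 therefore starts out with two nitrogens on it, N7 and the amino nitrogen. In this step C9-O5 breaks and C4-N7 breaks, while C9-N7 forms and C4-O5 forms. Each reacting atom sits in one breaking and one forming bond: O5 in C9-O5 and C4-O5, N7 in C4-N7 and C9-N7. At the saddle point the reacting atoms C4, C9, O5 and N7 form a ring of four atoms. New in the product are C4-O5 and C9-N7: C4 now bears the methoxy oxygen along with its amino group, and C9 bears the hydrazine nitrogen N7.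

The geometries come from B3LYP-D3(BJ)/def2-SVP; the barriers, electronic energies in the gas phase, count from the minimum at the reactant end of the path. 78.5 kcal/mol at B3LYP/def2-SVP, 78.2 kcal/mol at B3LYP-D3(BJ)/def2-SVP: this step's barrier moves by -0.3 kcal/mol between the two. Over 107 steps of the class, computed alike, that change has a median of -0.2 kcal/mol; its middle eight tenths run from -0.8 kcal/mol to +0.3 kcal/mol: this step lies inside that span. The class's median move is small, -0.2 kcal/mol, so it is the allowance that counts; for a next step computed alike expect the barrier at B3LYP-D3(BJ)/def2-SVP within 0.6 kcal/mol of its barrier at B3LYP/def2-SVP plus the class's median: the sum lay that near in eight of ten or more of the steps counted. Taken as it is, this step's barrier at B3LYP/def2-SVP misses the one at B3LYP-D3(BJ)/def2-SVP by 0.3 kcal/mol; adding the median gives 78.3 kcal/mol and leaves 0.1 kcal/mol: within the allowance. This step is itself among the 107 steps counted.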